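`C[N+:6]([B-:4](F)(F)[CH2:8][C:7](c1ccccc1Cl)=[CH2:5])=[CH2:3]>>C[N:6]([B:4](F)F)[CH2:3][CH2:5][C:7](c1ccccc1Cl)=[CH2:8]`

`C[N+:6]([B-:4](F)(F)[CH2:8][C:7](c1ccco1)=[CH2:5])=[CH2:3]>>C[N:6]([B:4](F)F)[CH2:3][CH2:5][C:7](c1ccco1)=[CH2:8]`

As drawn, from left to right, either reaction is a transfer of the allyl group from boron to the imine carbon within the adduct of an allylborane with an imine, over a ring of six, giving an aminoborane.

Both reactions start from a framework that does not differ between them. In the reactant of the 2-chlorophenyl member and in that of the 2-furyl member, N6 carries a methyl group, a double bond to the methylene carbon C3 and a single bond to B4; N6 bears the positive formal charge and B4 the negative one. B4 also holds two fluorines and the methylene carbon C8, and C8 is bonded to C7, which has a double bond to the methylene end C5. In either member, C5-C3 forms and C8-B4 breaks. N6-C3 drops to a single bond, C5-C7 drops to a single bond, and C7-C8 rises to a double bond. The one group that is changed stands on C7, an atom that neither gains nor loses a bond to a neighbour and lies next to C5 and C8, the carbons at which the bonds form and break. In the 2-chlorophenyl member it is a benzene ring bound to C7, with chlorine on the ring carbon next to the point of attachment; in the 2-furyl member it is a five-membered furan ring bound to C7 through the carbon next to its oxygen. Each product is an open-chain aminoborane without formal charges: N6 holds its methyl group, B4 and C3; B4 keeps its two fluorines; and C3 is linked through C5 to C7, which bears the member's group and a double bond to the methylene end C8.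

The kind of energy and the medium stay the same throughout: electronic energy, in the gas phase; the zero of both barriers is the reactant at its lowest located minimum; no structure is optimised anew for either level: the geometries are those of B3LYP-D3(BJ)/def2-SVP; gaps of 1.0 kcal/mol or less are left uncalled.

The 2-chlorophenyl member comes to a barrier of 6.2 kcal/mol at B3LYP-D3(BJ)/def2-SVP, the 2-furyl member to one of 3.3 kcal/mol; between the two lies a gap of 2.9 kcal/mol, the 2-furyl member being the lower.

The 2-chlorophenyl member's barrier stands at 10.3 kcal/mol and the 2-furyl member's at 7.0 kcal/mol at ωB97M-V/def2-TZVP, a gap of 3.3 kcal/mol with the 2-furyl member as the lower.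

The 2-chlorophenyl member's barrier moves by +4.1 kcal/mol from B3LYP-D3(BJ)/def2-SVP to ωB97M-V/def2-TZVP, the 2-furyl member's by +3.7 kcal/mol: the gap (the 2-furyl member's barrier less the 2-chlorophenyl member's) goes from -2.9 kcal/mol to -3.3 kcal/mol and so moves by 0.4 kcal/mol.

Over 182 counted pairs, made of 134 reactions of this class, the median size of a barrier's move is 4.0 kcal/mol, that of a gap's move 0.5 kcal/mol; 0.9 kcal/mol or less is the move of eight gaps in ten; the order that is called at B3LYP-D3(BJ)/def2-SVP, in 117 pairs, stands at ωB97M-V/def2-TZVP in 112, is turned round in none and is too close to call in 5; this pair is one of those counted.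

If a further pair of this class is in question, what the gap is at B3LYP-D3(BJ)/def2-SVP serves as the estimate at ωB97M-V/def2-TZVP, and eight of ten stay within 0.9 kcal/mol of that; a barrier by itself moves by 4.0 kcal/mol in the median, at least twice as far as a gap (0.5 kcal/mol); how true either level is lies outside these numbers.

This pair's own move of the gap, 0.4 kcal/mol, lies within the 0.9 kcal/mol that covers eight cases of ten; the pair's order holds: the 2-furyl member has the lower barrier at B3LYP-D3(BJ)/def2-SVP and at ωB97M-V/def2-TZVP.

How often such an estimate holds was counted on some computed cases of the class; for further cases it may hold less often.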